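The reactant side of `C[C:7](C)([OH:4])[CH2:6][N:8](N)N>>C[C:7](C)([N:8](N)N)[CH2:6][OH:4]` is a tertiary alcohol: a carbon with two methyl groups and a hydroxyl group, joined through a methylene group to a nitrogen that bears two amino groups. On the product side the hydroxyl group and that nitrogen have changed places. C7-N8 and C6-O4 form; C7-O4 and C6-N8 break. The four reacting atoms make a ring of four at the transition state.

Reactant end of the path, transition state, product end: in that order, the Wiberg orders (IAO basis, at B3LYP-D3(BJ)/def2-SVP) of the bonds that change: C7-N8 0.01, 0.49, 0.95; C6-O4 0.03, 0.27, 0.98; C7-O4 0.94, 0.19, 0.03; C6-N8 1.00, 0.58, 0.03. C7-O4 is the bond from the carbon with the two methyl groups to the hydroxyl oxygen, and C6-O4 is the new bond from the methylene carbon to that oxygen; of the bonds that form or break, C7-O4, which breaks, has come furthest at the transition state, 83% of its change in bond order, and C6-O4, which forms, least, 25%. The synchronicity at the transition state is 0.78: it is counted over the bonds that form or break (C7-N8, C6-O4, C7-O4 and C6-N8), and 1 would mean that all of them have gone through the same share of their change in bond order. C6-O4 and C6-N8 make up 32% and 31% of the stretching of the four forming and breaking bonds in the transition state's imaginary mode (821i cm-1): the largest shares.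

In e, and once more in the order reactant end of the path, transition state, product end, the labelled atoms bear these IAO charges, at B3LYP-D3(BJ)/def2-SVP: C7 0.25, 0.24, 0.13; O4 -0.55, -0.85, -0.53; C6 -0.15, -0.06, -0.04; N8 -0.08, -0.08, -0.10. O4 is the hydroxyl oxygen, which keeps its hydrogen on both sides of the drawing and is passed from the carbon with the two methyl groups to the neighbouring methylene carbon; at the transition state O4 is more negative than at the reactant end of the path, by 0.30 e, and than at the product end, by 0.32 e. The Wiberg orders of an atom's own changing bonds, summed at the reactant end of the path, then at the transition state, then at the product end: O4 (C6-O4 and C7-O4): 0.97, 0.46, 1.01, with its lowest value at the transition state. Of every 100 labelled atoms, in the steps computed for this set as this one was, that have two or more changing bonds and are more negative at the transition state than at either end of the path, the sum of these bonds' orders is lowest at the transition state, by 0.10 or more against both ends, in 95, neither lowest nor highest by that much in 5, and highest in 0; O4 is one of the 95 with the lowest sum at the transition state. For this exchange of the hydroxyl group and the nitrogen between the two adjacent carbons, C7 and C6, the calculation gives a barrier of 88.5 kcal/mol in electronic energy above the minimum at the reactant end of the path at ωB97M-V/def2-TZVP//B3LYP-D3(BJ)/def2-SVP in the gas phase.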